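`CC(=O)OCC[c:1]1[n:3][n:5][n:9](C)[n:8]1`

Two bonds of the ring have to be broken, C1-N3 and N9-N5, and no bond between atoms that stand apart in the reactant has to be made. The whole change is drawn as `CC(=O)OCC[c:1]1[n:3][n:5][n:9](C)[n:8]1>>CC(=O)OCC[C:1]#[N+:8][N-:9]C.[N:3]#[N:5]`. The reactant, `CC(=O)OCCc1nnn(C)n1`, is a tetrazole: a five-membered ring of one carbon and four nitrogen atoms, carrying two substituents. Its labelled form is `CC(=O)OCC[c:1]1[n:3][n:5][n:9](C)[n:8]1`. The ring runs from C1 through N3, N5, N9 and N8 back to C1. Of these ring atoms, C1 and N9 bear the substituents, while N3, N5 and N8 bear none. On C1 sits a chain of two methylene groups that ends at the oxygen of an acetate ester, so the ester group stands two carbons away from the ring. On N9 sits a methyl group. N8 lies between the two substituted ring atoms on one side of the ring, and the pair N3 and N5 lies between them on the other. That pair leaves as dinitrogen, `[N:3]#[N:5]`, in which N3 and N5 are joined by a triple bond. The other product is the open chain `C[N-][N+]#CCCOC(C)=O`, a nitrile imine, with the labelled form `CC(=O)OCC[C:1]#[N+:8][N-:9]C`. In it, C1 is joined to N8 by a triple bond, N8 carries a formal positive charge, and N9, its neighbour, carries a formal negative charge. Both substituents stay on the atoms that hold them in the reactant: the chain with its ester group on C1, the methyl group on N9. The ester group appears unchanged on both sides of the arrow, and the ring is gone from both products. 39 reactions that we have computed ourselves make up a card of this reaction's class: each, as drawn, a loss of dinitrogen from a 2,5-disubstituted tetrazole to a nitrile imine, each with a path that joins its two ends; all of them have an acceptor group, an alkyl group or a substituted alkyl group as their varied group. A barrier counts from the minimum at the reactant end of the path; all energies are electronic, at ωB97M-V/def2-TZVP//B3LYP-D3(BJ)/def2-SVP in the gas phase. The card's median barrier is 51.5 kcal/mol, and eight of ten of its barriers lie between 45.7 kcal/mol and 52.9 kcal/mol. Tried on its own members, each left out in turn, the median of the others misses the calculated barrier by 2.3 kcal/mol on the mean; 79% of these estimates lie within two kcal/mol. Left out in its turn, this reaction is given 51.4 kcal/mol. The calculation gives a barrier of 53.2 kcal/mol. Against the card's middle eight tenths this barrier lies over the span's upper end. The estimate is 1.8 kcal/mol too low; this miss is about as large as the card's mean error, 2.3 kcal/mol. At the saddle point, for C1-N3 the card's middle eight tenths run from 1.78 Å to 1.83 Å, the card's estimate is 1.81 Å, the calculated length 1.78 Å; for N9-N5 the card's middle eight tenths run from 2.13 Å to 2.26 Å, the card's estimate is 2.16 Å, the calculated length 2.16 Å. Judged by how far the bond changes have come, the transition state is late.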